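The ring in which the bonds change has five atoms, and the reaction as drawn shows them: `c1ccc([N+:1](=[CH2:4])[O-:2])cc1.C/[CH:9]=[CH:6]\OC(F)(F)F>>C[C@@H:9]1[CH2:4][N:1](c2ccccc2)[O:2][C@@H:6]1OC(F)(F)F`.

As drawn, from left to right, this step is a 1,3-dipolar cycloaddition of a nitrone to an alkene.

Three of the five atoms, C4, N1 and O2, come from the first molecule. N1 carries the phenyl ring and the positive formal charge, and O2 carries the negative one. The other two, C9 and C6, come from the second molecule: C9 bears the methyl group and C6 the trifluoromethoxy group. C4-C9 forms and O2-C6 forms. C4-N1 drops to a single bond, and C9-C6 drops to a single bond. The transition state is exo, with methyl as the reference group.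

How high is the barrier to this ring, and does one number describe it? What follows is electronic energy at ωB97M-V/def2-TZVP on geometries from B3LYP-D3(BJ)/def2-SVP in the gas phase, with each barrier counted from the separated molecules, wherever nothing else is named. On that footing, the step has a barrier of 9.5 kcal/mol at ωB97M-V/def2-TZVP//B3LYP-D3(BJ)/def2-SVP in the gas phase, in electronic energy, above the separated molecules.

What becomes of that number as the kind of energy changes? The first move brings a barrier of 10.8 kcal/mol at ωB97M-V/def2-TZVP//B3LYP-D3(BJ)/def2-SVP in the gas phase, in electronic energy with zero-point energy, above the separated molecules. Next comes a barrier of 10.4 kcal/mol at ωB97M-V/def2-TZVP//B3LYP-D3(BJ)/def2-SVP in the gas phase, in enthalpy, above the separated molecules.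

The free energy of activation is the free energy of the saddle point minus that of the separated molecules, each taken at a chosen temperature and standard state. The step then has a barrier of 23.6 kcal/mol at ωB97M-V/def2-TZVP//B3LYP-D3(BJ)/def2-SVP in the gas phase, in free energy (harmonic, 1 atm), above the separated molecules.

Does the handling of the low modes matter? The calculation gives a barrier of 24.9 kcal/mol at ωB97M-V/def2-TZVP//B3LYP-D3(BJ)/def2-SVP in the gas phase, in free energy (low modes after Grimme, 1 atm), above the separated molecules.

And the standard state? The harmonic treatment has a barrier of 21.7 kcal/mol at ωB97M-V/def2-TZVP//B3LYP-D3(BJ)/def2-SVP in the gas phase, in free energy (harmonic, 1 M), above the separated molecules. The Grimme treatment has a barrier of 23.0 kcal/mol at ωB97M-V/def2-TZVP//B3LYP-D3(BJ)/def2-SVP in the gas phase, in free energy (low modes after Grimme, 1 M), above the separated molecules.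

What do other levels make of the same structures? One set of structures, the saddle point and the minima on both sides as optimised at B3LYP-D3(BJ)/def2-SVP, gives a barrier in electronic energy above the separated molecules in the gas phase of 3.9 kcal/mol at B3LYP-D3(BJ)/def2-SVP, 11.7 kcal/mol at B3LYP/6-31G(d), 6.2 kcal/mol at M06-2X/6-31G(d), 9.8 kcal/mol at ωB97X-D/6-311+G(d,p) and 9.5 kcal/mol at ωB97M-V/def2-TZVP.

How far does each one stand from the level of the geometry? Taking them in turn, going from B3LYP-D3(BJ)/def2-SVP to B3LYP/6-31G(d)//B3LYP-D3(BJ)/def2-SVP, in electronic energy in the gas phase, raises the barrier, counted from the separated molecules, by 7.8 kcal/mol. Likewise, going from B3LYP-D3(BJ)/def2-SVP to M06-2X/6-31G(d)//B3LYP-D3(BJ)/def2-SVP, in electronic energy in the gas phase, raises the barrier, counted from the separated molecules, by 2.3 kcal/mol. In the same way, going from B3LYP-D3(BJ)/def2-SVP to ωB97X-D/6-311+G(d,p)//B3LYP-D3(BJ)/def2-SVP, in electronic energy in the gas phase, raises the barrier, counted from the separated molecules, by 5.9 kcal/mol.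

Where does the step lead? Its end is the closed ring of `C[C@@H]1CN(c2ccccc2)O[C@@H]1OC(F)(F)F`.

The step has a reaction energy of -38.4 kcal/mol at ωB97M-V/def2-TZVP//B3LYP-D3(BJ)/def2-SVP in the gas phase, in electronic energy, between the minima at the two ends of the path.

It also shows a reaction energy of -33.2 kcal/mol at B3LYP-D3(BJ)/def2-SVP in the gas phase, in electronic energy, between the minima at the two ends of the path.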